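Two small partners meet in this case, and the groups on their reacting atoms can be read directly from the reaction as drawn: `O=[C:1]=[CH:2]Br.CC(C)OC[CH:6]=[O:3]>>CC(C)OC[C@H:6]1[C@H:2](Br)[C:1](=O)[O:3]1`. On one side stands a ketene whose terminal carbon, C2, carries a bromine and one hydrogen, and whose middle carbon, C1, lies between C2 and a doubly bound oxygen. On the other side stands an aldehyde: C6 bears one hydrogen and is double-bonded to O3, and its remaining substituent is a methylene group that leads through an ether oxygen to an isopropyl group. That ether oxygen is separated from C6 by the methylene carbon alone, and it takes no part in the bonds that change. The bromine, in contrast, sits directly on C2.

Now the product as drawn. C2 is joined to C6 and C1 is joined to O3, so a four-membered ring closes, made up of C6, C2, C1 and O3. This ring is a beta-lactone: C1 keeps its exocyclic oxygen as a carbonyl group and is now bonded to the ring oxygen O3. C2 retains the bromine and its hydrogen, and C6 retains its hydrogen and the ether side chain, so both carbons are stereocentres in the product, and the drawing fixes their relative arrangement. The bookkeeping is simple: two new single bonds appear in the ring, and one double bond in each partner ends as a single bond. The drawing records which atoms end up bonded; it says nothing about how the new bonds develop along the path, and this discussion leaves that open. What can be stated here concerns the height of the one saddle point that separates the paired ketene and aldehyde from the ring.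

Each number in a solvent rests on single points at the gas-phase geometries, in electronic energy at B3LYP-D3(BJ)/def2-SVP, and is set against the gas phase; the barrier is counted from the complex of the two partners; up to 0.5 kcal/mol counts as about the same. The calculation assigns the step a barrier of 20.4 kcal/mol in the gas phase. In the conductor-like model acetonitrile lowers the barrier by 2.0 kcal/mol and toluene lowers it by 1.0 kcal/mol. In SMD acetonitrile lowers the barrier by 2.7 kcal/mol and toluene lowers it by 1.4 kcal/mol. For acetonitrile SMD leaves the barrier 0.7 kcal/mol below the conductor-like model's, the larger of the two gaps between the models. By charge is meant the IAO charge. As drawn, the labelled atoms are the ketene carbons C1 and C2 and the aldehyde carbon C6 and oxygen O3: C2-C6 and C1-O3 form, and C2-C1 and C6-O3 each drop to a single bond. At the transition state the labelled atoms bear about as much charge, signs aside, as at the reactant end of the path. Take 100 steps computed alike whose labelled atoms bear about as much charge, signs aside, at the transition state: acetonitrile in the conductor-like model lowers the barrier in 48 of them, leaves it about the same in 35 and raises it in 17; this step is among the 48 with the lower barrier; in SMD acetonitrile lowers this step's barrier.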